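What sits on the reacting atoms? Read it off the drawn reaction: `c1(O)c([c:8]c2O[C@@H](c3c(=O)c4c(O)cc5c(c4oc3-c2c1)C=CC(C)(C)O5)C=C(C)C)OC[CH:9]=[CH2:7]>>O1C(C)(C=Cc2c3oc4c([C@@H](C=C(C)C)Oc5[c:8]6c(OC[CH:9][CH2:7]6)c(O)cc-45)c(=O)c3c(cc12)O)C`. C8 carries the radical in the aryl ring. Its two ring neighbours both bear oxygen: one is the allyl ether oxygen, the other the oxygen of the adjacent fused ring. C7 is the terminal methylene of the allyl group, and C9 is the alkene carbon joined to the oxymethylene link. Which bonds change? C7-C8 forms, and C7-C9 becomes a single bond. The change drawn is a closure of a six-membered ring by an aryl radical on an allyl group.

What would you expect from these structures? The forecaster reasoned that an aryl radical is highly reactive. The forecaster argued that a carbon-carbon sigma bond formed at the expense of an alkene pi bond releases a lot of energy, so the barrier should be small and the transition state early. It expected a penalty from the tether through oxygen, which would have to twist to bring C7 onto the radical orbital. The distant fused framework should hardly matter. The forecaster pictured the C7-C8 bond as long at the transition state, and it thought the ring would tighten that bond slightly.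

Now for the numbers. Gas-phase electronic energy is meant, counted from the starting minimum. OrbMol v2 (a neural network potential) produced both geometries and energies.

How long is the forming bond at the saddle point? The optimised structure shows C7-C8 of length 2.34 Å in the transition structure. The guess of 2.30 Å for C7-C8 came out 0.04 Å too short. And the alkene bond? Reading across the three structures, you find C7-C9 at 1.32 Å in the path's first minimum, then a C7-C9 distance of 1.34 Å in the transition state and a C7-C9 distance of 1.48 Å at the end of the path. For the new ring bond, the product shows C7-C8 of length 1.51 Å at the path's end.

How high does the barrier lie? The climb comes out as a 5.7 kcal/mol barrier. The blind forecast of 7.0 kcal/mol for the barrier ended up 1.3 kcal/mol too high. And the energy of the step as a whole? The calculation reports a -42.4 kcal/mol reaction energy, between the path's two minima. The path began from a single initial conformer. The potential imitates ωB97M-V in def2-TZVPD.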